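On seeing `C1CCN(CC1)CCN([C:2](=[O:9])[O:5][C:1]([CH3:8])(C)C)c1[n+](c2c(ccc(C(C)C)c2)[n+](n1)[O-])[O-]>>C1N(CCCC1)CCN([C:2](=[O:5])[OH:9])c1[n+](c2cc(ccc2[n+](n1)[O-])C(C)C)[O-].C[C:1](=[CH2:8])C` the forecaster thought that O9 would take H8 from a methyl group while O5-C1 broke in one concerted event. In kind, the step is a loss of isobutene from a tert-butyl carbamate. In the drawn reactant, C2 bears the carbonyl oxygen O9 and the singly bonded oxygen O5. O5 is joined to the tertiary carbon C1, and H8 is bonded to C8, one of the three methyl carbons on C1. As drawn, O9-H8 forms, and O5-C1 and C8-H8 break. C2-O9 falls to a single bond, C2-O5 becomes double, and C1-C8 becomes double.

The forecaster expected the carbon-oxygen bond to stretch well before the proton moved. It pictured a tight ion pair at the transition state, with a cation-like C1 next to a carbamate-like anion. The forecaster reasoned that the methyl groups on C1 would stabilise that cation-like carbon. H8 should then lie in mid-transfer between C8 and O9. The forecaster argued that the electron-poor ring would make the carbamate a better leaving group. That should lower the barrier a little and favour a somewhat longer O5-C1 separation. The forecaster reasoned that a less basic O9 would partly offset this gain. It judged that a purely electronic barrier should run slightly higher because a carbon-hydrogen stretch would be lost. The forecaster thought that the ring should pull the barrier slightly back down.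

The origin of both energies and geometries is OrbMol v2 (a neural network potential). The potential mimics ωB97M-V with def2-TZVPD. A small network trained on like steps at the potential's target DFT level corrected each electronic energy. Barriers count from the minimum at the start of the path, as gas-phase electronic energy. GFN2-xTB supplied the bond orders, of Wiberg's kind.

Now the energies. The step as a whole carries an energy of reaction of 9.7 kcal/mol between the path's two minima, with the products still together as one complex. For its height, the calculation arrives at a 40.7 kcal/mol barrier. The blind guess of 40.0 kcal/mol for the barrier came out 0.7 kcal/mol too low. The path began from one starting conformer.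

Next come the bonds around the saddle point. At C2 the computed structure shows a C2-O9 bond order of 1.39 in the transition state and a C2-O5 bond order of 1.46. Between C1 and C8 stands a C1-C8 bond order of 1.36. At the departing oxygen the computed structure shows an O5-C1 bond order of 0.18. In geometry this bond has O5-C1 of length 1.47 Å at the path's reactant end and O5-C1 measuring 2.21 Å in the transition structure. The guess of 2.32 Å for O5-C1 was 0.11 Å too long.

The hydrogen comes next. At C8 the saddle point has a C8-H8 bond order of 0.56. The distances here are C8-H8 measuring 1.09 Å at the reactant end and C8-H8 measuring 1.24 Å in the transition state. At O9 the saddle point has an O9-H8 bond order of 0.26. The geometries on this side give O9-H8 measuring 0.98 Å in the path's last minimum and O9-H8 measuring 1.42 Å at the saddle. The forecast of 1.35 Å for O9-H8 came out 0.07 Å too short. Electronic energies contain no zero-point energy, while a hydrogen moves in this step.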